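`C[N+:3]([C-:6](c1ccccc1F)[CH:2]=[CH2:5])=[CH2:9]>>C[N:3]1[C:6](c2ccccc2F)=[CH:2][CH2:5][CH2:9]1`

`COc1cccc([C-:6]([CH:2]=[CH2:5])[N+:3](C)=[CH2:9])c1>>COc1cccc([C:6]2=[CH:2][CH2:5][CH2:9][N:3]2C)c1`

As drawn, from left to right, either reaction is a 1,5-electrocyclisation of a C-vinyl azomethine ylide.

The single change between the two structures is the substituent on the aryl ring at C6: the 2-fluorophenyl member has a fluorine on the ring carbon adjacent to the one bonded to C6, and the 3-methoxyphenyl member has a methoxy group on the ring carbon two positions from that one. The rest of the drawing is shared. Each reactant is an open chain running C9, N3, C6, C2, C5. N3 carries a methyl group and the formal plus charge, and it is double-bonded to the methylene end C9. C6 carries the formal minus charge and the aryl ring. C2 and C5 make up the vinyl group on C6, with C5 as its terminal carbon. In both reactions C9-C5 forms, and no bond breaks. N3-C9 drops to a single bond, C2-C5 drops to a single bond, and C6-C2 rises to a double bond. The aryl ring sits on C6, which is an end of neither C9-C5 nor N3-C9; the fluorine and the methoxy group are further off, on that ring. Each product is a neutral five-membered ring of one nitrogen and four carbons. The aryl ring stays on C6 and the methyl group on N3.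

The geometries come from B3LYP-D3(BJ)/def2-SVP for both levels; gaps of 1.0 kcal/mol or less are left uncalled; both members' barriers are counted from the reactant at its lowest located minimum; the barriers are given in electronic energy, in the gas phase.

The barriers at B3LYP-D3(BJ)/def2-SVP are 12.0 kcal/mol for the 2-fluorophenyl member and 10.7 kcal/mol for the 3-methoxyphenyl member; between the two lies a gap of 1.3 kcal/mol, the 3-methoxyphenyl member being the lower.

The 2-fluorophenyl member comes to a barrier of 10.6 kcal/mol at ωB97M-V/def2-TZVP, the 3-methoxyphenyl member to one of 9.1 kcal/mol; the gap is 1.5 kcal/mol, and the lower barrier is the 3-methoxyphenyl member's.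

The barriers move by -1.4 kcal/mol for the 2-fluorophenyl member and by -1.6 kcal/mol for the 3-methoxyphenyl member between B3LYP-D3(BJ)/def2-SVP and ωB97M-V/def2-TZVP; the 3-methoxyphenyl member's barrier less the 2-fluorophenyl member's makes a gap of -1.3 kcal/mol before the change and of -1.5 kcal/mol after, a move of 0.2 kcal/mol.

Among 123 counted pairs that 79 reactions of the class form, 0.8 kcal/mol is the median size of a barrier's move and 0.3 kcal/mol that of a gap's; eight of ten gaps move by 1.1 kcal/mol or less; counted over the 61 pairs whose gap is called at B3LYP-D3(BJ)/def2-SVP: the same order at ωB97M-V/def2-TZVP in 50, the other order in none, too close to call in 11; this pair is among those counted.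

If a further pair of this class is in question, the gap at ωB97M-V/def2-TZVP is estimated as the gap at B3LYP-D3(BJ)/def2-SVP, plus or minus 1.1 kcal/mol in eight cases of ten; against a gap's 0.3 kcal/mol, a barrier's own median move is 0.8 kcal/mol: twice as much or more; these numbers are on the change of level alone, not on how true either level is.

This pair's own move of the gap, 0.2 kcal/mol, lies within the 1.1 kcal/mol that covers eight cases of ten; the pair's order holds: the 3-methoxyphenyl member has the lower barrier at B3LYP-D3(BJ)/def2-SVP and at ωB97M-V/def2-TZVP.

How often such an estimate holds was counted on some computed cases of the class; for further cases it may hold less often.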